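The question is how high the barrier of the step `N1/C(=N\CCCC[C@H]1C(=O)O)[C@](OC)([NH2+:4]CCC)[O-:10].[nH:2]1cccc[c:7]1=[O:3]>>C1CC[C@@H](C(O)=O)N/C(=N\C1)[C@@]([NH:4]CCC)(OC)[OH:10].c1cc[c:7]([n:2]c1)[OH:3]` is, and how long N4-H4 and N2-H2 are at its transition state. The forecaster could see the structures, the bonds that change, the level and the medium, and it could see no number of the calculation. In the substrate N4 carries H4 and a positive charge, and O10 carries a negative charge. N4 and O10 sit on the same carbon. In the pyridone N2 carries H2, and C7 bears the carbonyl oxygen O3. Two bonds form, O10-H2 and H4-O3, and two break, N4-H4 and N2-H2. The drawing shows a proton relay through 2-pyridone which converts a zwitterionic tetrahedral adduct into the neutral one.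

The forecaster reasoned that the two transfers would occur in one cyclic event, since the pyridone would bridge N4 and O10. In the gas phase the charge-separated adduct should lie high in energy, and its collapse to the neutral product should be strongly downhill. The reactants should gain some stabilisation from two strong contacts, but the forecaster expected a shallow well. The forecaster reasoned that a step so exothermic should have an early transition state. The forecaster judged that the main cost of the barrier would be distorting the ring of contacts and beginning to disturb the amide arrangement of the pyridone.

The forecaster expected the two transfers to be asynchronous. The forecaster reasoned that H2 should move first, since the naked alkoxide should be a very strong base and N2-H2 fairly acidic. O3 should accept H4 less eagerly until N2 has gained negative charge. The forecaster expected N2-H2 to be strongly stretched at the saddle point, with H2 near the centre between N2 and O10. The forecaster expected N4-H4 to be only moderately lengthened, though its contact with O3 should weaken it in the reactants.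

The origin of energies and geometries is OrbMol v2, a neural network potential. The measure is gas-phase electronic energy, from the path's first minimum; in that minimum the molecules form a single complex. The calculation puts the step at a reaction energy of -1.9 kcal/mol from the first minimum to the last, with the products still together as one complex. At this level, and from complex to complex, the step is less downhill than the forecaster expected. The saddle point comes with a 3.8 kcal/mol barrier. The blind forecast of 3.0 kcal/mol for the barrier turned out 0.8 kcal/mol too low. The barrier is counted from a single conformer and arrangement of the partners, and a lower one may exist.

Now the geometry of the saddle point. GFN2-xTB yielded the bond orders, of Wiberg's kind. For the two bonds that form, the optimised structure shows an O10-H2 bond order of 0.51 at the transition state and an H4-O3 bond order of 0.17. On the same two bonds, H4-O3 at the transition state, 1.53 Å, is longer than O10-H2, 1.15 Å. The product has O10-H2 measuring 0.99 Å at the path's product end and H4-O3 measuring 1.01 Å at the product end of the path. In the pyridone ring, the saddle point shows an O3-C7 bond order of 1.40 at the saddle point.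

Next is the bond that gives up H4, with an N4-H4 bond order of 0.72. Its computed distances are N4-H4 measuring 1.04 Å at the path's start and N4-H4 measuring 1.08 Å at the transition state. The forecast of 1.15 Å for N4-H4 proved 0.07 Å too long.

Last comes the bond that gives up H2, with an N2-H2 bond order of 0.35. Its computed distances are N2-H2 measuring 1.06 Å at the path's reactant end and N2-H2 measuring 1.35 Å in the transition state. The guess of 1.30 Å for N2-H2 turned out 0.05 Å too short. The potential approximates ωB97M-V with def2-TZVPD. The energy of the saddle point was lowered by three tenths of a kcal/mol, to match DFT on like steps. Zero-point energy is missing from the electronic energies, while a hydrogen moves in this step.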